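`COC(OC)/[CH:2]=[CH:1]\[CH2:3][SiH3:9]`

Start with what sits where. The silyl group, Si9, hangs on C3, a methylene carbon. C3 is bonded to C1, and C1 is double-bonded to C2, so the silicon stands one carbon away from the alkene. C2 carries the other substituent of the alkene, a carbon with two methoxy groups and one hydrogen on it. Silicon has three hydrogens besides C3.

The reaction as drawn is `COC(OC)/[CH:2]=[CH:1]\[CH2:3][SiH3:9]>>COC(OC)[C@@H:2]([CH:1]=[CH2:3])[SiH3:9]`.

As drawn, from left to right, this step is a 1,3-silyl shift of an allylsilane.

Read from left to right, the silyl group leaves C3 and ends up on C2. Si9-C3 breaks and Si9-C2 forms. The double bond shifts as well: C3-C1 rises to a double bond and C1-C2 drops to a single bond. C1 is the middle carbon of the chain C2, C1, C3, and it keeps its hydrogen and both carbon neighbours. C3 starts as a methylene carbon bearing silicon and finishes as the terminal methylene of a vinyl group. C2 finishes with four different groups on it: a hydrogen, the silyl group, the vinyl group and the carbon with the two methoxy groups. The methoxy groups stay untouched in the drawing, and so do the three hydrogens on silicon. Reactant and product are isomers, one molecule in and one molecule out.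

For the numbers that come now, the level is B3LYP-D3(BJ)/def2-SVP in the gas phase and the energies are given in electronic energy, unless something else is named; a barrier is counted from the minimum at the reactant end of the path. Throughout, bond orders are Wiberg bond orders in the IAO basis.

Keep an eye on Si9, C2 and C3. 2% into the stretch of the path in which the bonds change, the electronic energy at B3LYP-D3(BJ)/def2-SVP in the gas phase stands at 18.9 kcal/mol above the minimum at the reactant end of the path; Si9-C2 is 2.77 Å long (bond order 0.05), Si9-C3 is 1.94 Å long (0.83).

Where does the transition state lie? The transition state lies at 52% of the stretch of the path in which the bonds change.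

How high is the barrier at that transition state? The climb to that point comes out as a barrier in electronic energy above the minimum at the reactant end of the path at B3LYP-D3(BJ)/def2-SVP in the gas phase that comes to 50.7 kcal/mol. Beside it stands a barrier in electronic energy above the minimum at the reactant end of the path at ωB97M-V/def2-TZVP//B3LYP-D3(BJ)/def2-SVP in the gas phase that comes to 48.6 kcal/mol.

And how far have the bond changes come at that point? Judged by how far the bond changes have come at the transition state, 50% on average (under 40% early, over 60% late), the transition state is central; the per cent of the stretch says where it lies on the way, which is another measure. The path has a single stage.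

Look again at Si9, C2 and C3. 99% into the stretch of the path in which the bonds change, the electronic energy at B3LYP-D3(BJ)/def2-SVP in the gas phase stands at 21.8 kcal/mol above the minimum at the reactant end of the path; Si9-C2 is 2.00 Å long (bond order 0.79), Si9-C3 is 2.75 Å long (0.05).

The point at 99% of that stretch is not the path's end: its energy stands 20.8 kcal/mol above the minimum at the product end of the path. The step comes with a 1.0 kcal/mol reaction energy in electronic energy between the minima at the two ends of the path at B3LYP-D3(BJ)/def2-SVP in the gas phase.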